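A: In `CCC(=O)[C:5]1=[CH:7][O:8][C:3]1(C)C>>CCC(=O)[C:5]([CH:7]=[O:8])=[C:3](C)C`, the one bond that has to break is O8-C3, and the drawing shows no new bond between atoms that were apart. C7-C5 drops to a single bond, while O8-C7 and C5-C3 each rise to a double bond.

B: So the four-membered ring of the reactant opens. What does the product look like?

A: An open chain: O8 is bound to C7 alone, and C3, with its two methyl groups, is doubly bound to C5.

B: And the partner reaction?

A: `C[C:3]1(C)[O:8][CH:7]=[C:5]1c1ccncc1` has the same ring and the same two methyl groups on C3. One thing is changed: the group on C5 is 4-pyridyl in place of propanoyl.

B: Where does that group stand relative to the reacting atoms?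

A: On C5 itself. C5 holds C5-C3 and C7-C5, and it is the neighbour of C3, one end of the bond that breaks.

B: Then the open questions are these. How high is the barrier in each member? How far has O8-C3 come at each transition state? What charge does C3 carry there, and where does each step end?

A: For the energies, the setting, unless another is named: electronic energy, ωB97M-V/def2-TZVP//B3LYP-D3(BJ)/def2-SVP, the gas phase, with a barrier measured from the reactant at its lowest located minimum. Going from the propanoyl member to the 4-pyridyl member raises the barrier in electronic energy above the reactant at its lowest located minimum at ωB97M-V/def2-TZVP//B3LYP-D3(BJ)/def2-SVP in the gas phase by 4.1 kcal/mol, from 23.5 kcal/mol to 27.6 kcal/mol.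

B: The group stands next to C3. The next bond to ask about is O8-C3. How far has it come at each transition state, and what charge does O8 carry there?

A: Bond orders are Wiberg bond orders in the IAO basis and charges are IAO charges, at B3LYP-D3(BJ)/def2-SVP. Across the pair, the two members are about the same in the share of its change in bond order that O8-C3 has made and the charge on O8, all at the transition state.

B: Now C3, the atom beside the changed group. What charge does it carry at each saddle point?

A: For this atom, the charge on C3 at the transition state of the 4-pyridyl member, 0.28 e, is more negative than that at the transition state of the propanoyl member, 0.31 e.

B: Where does each step end, once the ring is open?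

A: With the product in hand, the reaction energy in electronic energy between the reactant and the product, each at its lowest located minimum at ωB97M-V/def2-TZVP//B3LYP-D3(BJ)/def2-SVP in the gas phase for the 4-pyridyl member, -15.9 kcal/mol, is lower than that for the propanoyl member, -12.9 kcal/mol.

B: And the barriers at the level of the geometries?

A: Read there, the barrier in electronic energy above the reactant at its lowest located minimum at B3LYP-D3(BJ)/def2-SVP in the gas phase for the propanoyl member, 19.7 kcal/mol, is lower than that for the 4-pyridyl member, 23.9 kcal/mol.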